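How do I work out which end of this molecule bonds to which carbon of chloroacetylene, and how high is the barrier each way?

Let us begin with what the drawing already tells you. The first partner is `C/[N+:1]([CH2-:2])=[CH:3]\c1ccc([N+](=O)[O-])cc1`. Its nitrogen N1 bears a methyl group and a formal positive charge, and it stands between two carbons. C2 is a bare methylene end with a formal negative charge. C3 is joined to N1 by a double bond, and it carries one hydrogen and a para-nitrophenyl ring. The second partner is `Cl[C:8]#[CH:6]`. Its triple bond joins C8, which bears the chlorine, to C6, which bears a hydrogen. So C2 and C3 are the two ends that must each find a carbon of the triple bond, and there are two ways to pair them.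

One pairing is `C/[N+:1]([CH2-:2])=[CH:3]\c1ccc([N+](=O)[O-])cc1.Cl[C:8]#[CH:6]>>C[N:1]1[CH2:2][C:8](Cl)=[CH:6][C@H:3]1c1ccc([N+](=O)[O-])cc1`. Here the new bonds are C3-C6 and C2-C8: the aryl-bearing C3 meets the bare C6, and the chlorine ends up on the ring carbon next to C2. This path goes by the name substituted carbon at unsubstituted carbon. The other pairing is `C/[N+:1]([CH2-:2])=[CH:3]\c1ccc([N+](=O)[O-])cc1.Cl[C:8]#[CH:6]>>C[N:1]1[CH2:2][CH:6]=[C:8](Cl)[C@@H:3]1c1ccc([N+](=O)[O-])cc1`. Here the new bonds are C3-C8 and C2-C6: the aryl-bearing C3 meets the chlorine-bearing C8, and the chlorine ends up next to C3. Its name is substituted carbon at substituted carbon. Both products are five-membered rings with one nitrogen, and in each C6-C8 is a double bond where the alkyne had a triple bond, and N1-C3 is a single bond where the first partner had a double bond.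

What would a forecaster say who had these drawings and no numbers? The forecaster reasoned that C2 would be the more nucleophilic end and that this would lean slightly toward forming C2-C6. The forecaster expected that lean to be small. The forecaster thought that on the substituted carbon at substituted carbon path the nitrophenyl ring and the chlorine atom would be forced close together while the bonds were still long. The forecaster argued that the straight alkyne would give little relief. The forecaster judged that this penalty would outweigh the weak lean and that the substituted carbon at unsubstituted carbon path would have the lower barrier.

Now to the energies. Unless the sentence names something else, read every energy as electronic energy at ωB97M-V/def2-TZVP on geometries from B3LYP-D3(BJ)/def2-SVP in the gas phase and every barrier as measured from the separated molecules. The blind forecast that the substituted carbon at unsubstituted carbon path would have the lower barrier does not hold: the barrier in electronic energy above the separated molecules at ωB97M-V/def2-TZVP//B3LYP-D3(BJ)/def2-SVP in the gas phase on the substituted carbon at substituted carbon path, 0.2 kcal/mol, and that on the substituted carbon at unsubstituted carbon path, 0.5 kcal/mol, are about the same.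

Next, follow each path to its transition state and look at the two bonds being made. C3-C6 at the transition state of the substituted carbon at unsubstituted carbon path, 2.58 Å, is longer than C2-C8, 2.41 Å. C2-C6 at the transition state of the substituted carbon at substituted carbon path, 2.45 Å, is shorter than C3-C8, 2.56 Å. Does a difference between the two lengths on one path tell you that one bond is running ahead? Here one convention matters: charges are IAO charges and bond orders are Wiberg bond orders in the IAO basis, at B3LYP-D3(BJ)/def2-SVP. At the transition state of the substituted carbon at unsubstituted carbon path, C2-C8 and C3-C6 are about equally far along. C2-C6 and C3-C8 are about equally far along at the transition state of the substituted carbon at substituted carbon path. And where does each structure stand between the two ends of its path? The transition state is early in both paths.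

Put the two barriers next to each other. The barrier in electronic energy above the separated molecules at ωB97M-V/def2-TZVP//B3LYP-D3(BJ)/def2-SVP in the gas phase of the substituted carbon at unsubstituted carbon path and that of the substituted carbon at substituted carbon path lie 0.3 kcal/mol apart, which counts as about the same. For a verdict between them, the substituted carbon at substituted carbon path and the substituted carbon at unsubstituted carbon path lie too close to name a winner.

It is still worth comparing the two transition states atom by atom. Start with the two ends of the first partner. The two paths are about the same in the charge on C3 and the charge on C2, all at the transition state. Now take the two carbons of the alkyne, C6 and C8. The substituted carbon at unsubstituted carbon path shows a charge of -0.26 e on C6 at the transition state of the substituted carbon at unsubstituted carbon path beside a charge of -0.14 e on C8. The substituted carbon at substituted carbon path shows a charge of -0.26 e on C6 at the transition state of the substituted carbon at substituted carbon path beside a charge of -0.14 e on C8.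

Each path ends in its own product, `CN1CC(Cl)=C[C@H]1c1ccc([N+](=O)[O-])cc1` on one side and `CN1CC=C(Cl)[C@@H]1c1ccc([N+](=O)[O-])cc1` on the other. The reaction energy in electronic energy between the separate, relaxed molecules of the two sides at ωB97M-V/def2-TZVP//B3LYP-D3(BJ)/def2-SVP in the gas phase on the substituted carbon at substituted carbon path, -94.5 kcal/mol, and that on the substituted carbon at unsubstituted carbon path, -94.1 kcal/mol, are about the same. Finally, set the barriers side by side once more: the barrier in electronic energy above the separated molecules at B3LYP-D3(BJ)/def2-SVP in the gas phase on the substituted carbon at substituted carbon path, -1.6 kcal/mol, and that on the substituted carbon at unsubstituted carbon path, -1.0 kcal/mol, are about the same.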